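What the forecaster could see were the structures of both sides and the bonds that change, and what it could not see was any number of the calculation. The step as drawn is `c1(ccc([C@@H]2C(=C(Nc3ccnn32)C)c2n(c3[c:7](cccc3n2)[Cl:3])C)cc1Cl)Cl.c1c[n-:5]cc1>>[C@@H]1(n2nccc2NC(C)=C1c1nc2c([c:7](-[n:5]3cccc3)ccc2)n1C)c1ccc(c(c1)Cl)Cl.[Cl-:3]`. In kind, the step is an attack by an anionic nucleophile on an aromatic carbon that bears a halogen. In the substrate, Cl3 sits on C7 of the six-membered ring of the fused bicycle, and the ring carbon next to C7 carries the nitrogen with the methyl group. In the pyrrolide, N5 is the ring nitrogen and bears the negative charge as drawn. C7-N5 forms and C7-Cl3 breaks.

The forecaster reasoned that the ring was only weakly activated. It thought that the methylated nitrogen would donate electron density into the ring. It expected the other imidazole nitrogen to give only modest stabilisation of negative charge. The forecaster judged the pyrrolide a poor nucleophile because its charge was delocalised over its ring. It expected the attack to cost the substrate's ring some aromatic character at the transition state. It also expected ion-dipole contacts to stabilise the two partners before reaction and so add to the barrier. The forecaster concluded that these points would all raise the barrier.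

For the two bonds, the forecaster thought that chloride would be a good leaving group. It reasoned that poor ring activation would call for departure of that group at the transition state. It expected C7-Cl3 to be stretched there. It also expected C7-N5 to be fairly well formed there and somewhat longer than in the product.

Now to the calculation. Both energies and geometries rest on a neural network potential, OrbMol v2. Counting starts at the two partners' complex, with gas-phase free energy (low modes treated after Grimme, 1 atm and 298 K).

For the step as drawn, the computation gives a barrier of 23.4 kcal/mol. The blind guess of 30.0 kcal/mol for the barrier lay 6.6 kcal/mol too high. The overall energetics appear as a reaction energy that comes to -34.1 kcal/mol from the first minimum to the last, where the products remain together as one complex. A single conformer and arrangement of the partners was followed, and a lower one is not ruled out.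

The saddle point itself comes next. GFN2-xTB yielded both the charges and the Wiberg bond orders. There the two changing bonds show a bond order of 0.42 for C7-N5 at the transition state and a bond order of 0.85 for C7-Cl3. The pyrrolide has given up electron density at the saddle point, and the substrate has taken up electron density at the transition state.

Between C7 and N5, the product has a C7-N5 separation of 1.43 Å at the end of the path, and the saddle point has C7-N5 measuring 1.93 Å at the transition state. The forecast of 1.84 Å for C7-N5 ended up 0.09 Å too short. Turning to the leaving chlorine, the reactant shows a C7-Cl3 distance of 1.74 Å at the path's reactant end, and the saddle point shows C7-Cl3 measuring 1.82 Å in the transition state. The guess of 2.12 Å for C7-Cl3 came out 0.30 Å too long. The potential aims to copy ωB97M-V in def2-TZVPD. To agree with DFT on steps of this kind, the energy of the saddle point was lowered by three tenths of a kcal/mol.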